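Two bonds have to be made in `CC[N+:1](=[CH2:9])[O-:7].C1COC([C:4]#[CH:8])O1>>CC[N:1]1[CH2:9][C:4](C2OCCO2)=[CH:8][O:7]1`: C9-C4 and O7-C8. The step drawn here, read from left to right, is a 1,3-dipolar cycloaddition of a nitrone to an alkyne. The nitrone `[CH2:9]=[N+:1]([O-:7])CC` carries an ethyl group on the positively charged N1, which is double-bonded to the methylene carbon C9 and single-bonded to the negatively charged O7. The alkyne `[CH:8]#[C:4]C1OCCO1` is terminal: C8 bears a hydrogen, and C4 bears a dioxolane ring, a ring of five atoms with two oxygens, joined through the carbon that lies between those oxygens. The methylene end C9 bonds to the substituted alkyne carbon C4, and O7 bonds to the terminal carbon C8. C9-N1 drops to a single bond, and C4-C8 drops to a double bond. The product `CC[N:1]1[CH2:9][C:4](C2OCCO2)=[CH:8][O:7]1` has a new ring of five atoms, made up of N1, C9, C4, C8 and O7, and it carries no formal charges. In that ring C9 is a methylene between N1 and C4, C4 bears the dioxolane ring and C8 bears a hydrogen and O7. The geometries come from B3LYP-D3(BJ)/def2-SVP; the barriers, electronic energies in the gas phase, count from the complex of the two partners. This step's barrier reads 13.1 kcal/mol at B3LYP-D3(BJ)/def2-SVP and 15.7 kcal/mol at B3LYP-D3(BJ)/def2-TZVP, a move by +2.6 kcal/mol. Over 55 steps of the class, computed alike, that change has a median of +1.9 kcal/mol; its middle eight tenths run from +1.3 kcal/mol to +2.7 kcal/mol: this step lies inside that span. For a next step computed alike, put the B3LYP-D3(BJ)/def2-TZVP barrier at the B3LYP-D3(BJ)/def2-SVP barrier plus the class's median, allowance 0.8 kcal/mol: in eight of ten cases or more a counted step stayed within the allowance. Left as they are, this step's two barriers are 2.6 kcal/mol apart; the sum comes to 15.0 kcal/mol with the median, 0.7 kcal/mol away: within the allowance. The 55 steps counted do not include this step.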